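In `[CH2:5]=[S+:4][O-:6].C[C:8]#[C:2]c1ccccn1>>C[C:8]1=[C:2](c2ccccn2)[CH2:5][S:4][O:6]1`, the bonds that have to be made are C5-C2 and O6-C8. As drawn, from left to right, this step is a 1,3-dipolar cycloaddition of a sulfine (a thiocarbonyl oxide) to an alkyne.

Two molecules stand on the left. The sulfine is a chain of three atoms, C5, S4 and O6, with a formal plus charge on S4 and a formal minus charge on O6; its two ends, the methylene carbon C5 and the oxygen O6, are the atoms that take up new bonds. The alkyne has two different ends: C2 carries a pyridine ring, joined through the ring carbon next to the nitrogen, and C8 carries a methyl group. The methylene carbon of the sulfine therefore ends up on the alkyne carbon with the pyridine ring, and the oxygen on the alkyne carbon with the methyl group.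

One neutral molecule stands on the right, a five-membered ring of C8, C2, C5, S4 and O6, in which sulfur and oxygen are neighbours. No bond is gone altogether on that side. C5-S4, a double bond on the left, drops to a single bond. C2-C8, a triple bond on the left, is a double bond in the ring.

Energies, geometries and harmonic frequencies alike come from B3LYP-D3(BJ)/def2-SVP, gas phase; a reaction energy here is the product side's energy less the reactant side's, taken between the separate, relaxed molecules of the two sides; in this class two molecules become one. This step has an electronic reaction energy of -68.8 kcal/mol; with zero-point energy it stands at -64.1 kcal/mol: a correction of +4.7 kcal/mol. Every vibration keeps some energy even at absolute zero, its zero-point energy; where two molecules join, part of their translation and rotation turns into new vibrations, which add to the product side's zero-point energy. Whatever the class, over 22,029 computed steps in which two molecules become one, the largest with 28 non-hydrogen atoms, the middle one of the corrections is +4.5 kcal/mol; four in five stay between +3.4 kcal/mol and +5.6 kcal/mol; for a step whose class is not counted, that gives: electronic reaction energy plus 4.5 kcal/mol, margin 1.1 kcal/mol. That margin comes from the classes counted, most of them cycloadditions, and holds less often outside them. Narrowed to this class (679 counted steps) the median correction is +4.3 kcal/mol and four in five fall between +3.8 kcal/mol and +4.8 kcal/mol; this step's own correction lies inside that range. The finer rule puts the reaction energy with zero-point energy of a further step of the class at its electronic reaction energy plus 4.3 kcal/mol, margin 0.5 kcal/mol, as far as that range reaches from the median; such a margin covers the correction alone and says nothing of how accurate either reaction energy is. This step by the coarser rule: -64.3 kcal/mol, against -64.1 kcal/mol from the calculation, a gap of 0.2 kcal/mol, inside that rule's margin of 1.1 kcal/mol. The class's rule on this step: -68.8 kcal/mol plus 4.3 kcal/mol gives -64.5 kcal/mol, 0.4 kcal/mol from the computed -64.1 kcal/mol, inside the class's margin of 0.5 kcal/mol; here the coarser rule comes nearer. Oxidised sulfur needs a larger basis than def2-SVP. B3LYP-D3(BJ)/def2-SVP puts this step's electronic reaction energy too low: on the same geometries ωB97M-V/def2-TZVP gives -54.6 kcal/mol.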